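Two bonds are at stake in `C1CNCCC1n1c(Cc2cc3ccccc3cc2)[c:6]([O-:2])nn1.[CH2:5](C=C)[Br:7]>>c1cc2c(cc(Cc3[c:6]([O:2][CH2:5]C=C)nnn3C3CCNCC3)cc2)cc1.[Br-:7]`: O2-C5 forms and C5-Br7 breaks. As drawn, the step is a substitution of halide by an aryloxide.

The drawn structures show what sits at these atoms. O2 carries the formal negative charge and is bonded to C6, a carbon of a five-membered ring with three nitrogen atoms. The ring carbon next to C6 bears a naphthylmethyl group, and the ring nitrogen next to that carbon bears a piperidine ring. C5 is a methylene carbon between Br7 and a vinyl group. In the product, O2 is bonded to both C5 and C6 and bears no formal charge, and Br7 is a bromide anion.

What do the reacting bonds look like on each side of the saddle point, and at the saddle point itself? The bond that has to break appears as C5-Br7 at 1.98 Å at the path's start. The calculation places the two reacting bonds as O2-C5 at 2.11 Å and C5-Br7 at 2.41 Å at the saddle point. For the new bond, the computed structure shows O2-C5 at 1.44 Å at the path's end.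

Lengths alone leave the bonding open. For that question, GFN2-xTB gave the Wiberg bond orders and the charges. What bond orders go with these lengths, and what of O2-C6, drawn as a single bond on both sides? The computation yields O2-C5 with a bond order of 0.28 at the saddle and C5-Br7 with a bond order of 0.49. Beside them stands O2-C6 with a bond order of 1.29.

Which of the two partners gives up charge, and which takes it up? Here, the substrate has given up charge at the saddle point, and the allyl bromide has taken up charge at the saddle point.

How high is this saddle point? The structures and energies were obtained with OrbMol v2, which is a neural network potential. For the energy, gas-phase electronic energy is meant, counted from the complex of the two partners, unless said otherwise. The step comes out with an 11.1 kcal/mol barrier. The path was followed from one initial conformer. The potential imitates ωB97M-V with def2-TZVPD.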